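Student: how high is the barrier for moving the ethynyl group from one oxygen to the other in `C#COC(N)OC`, and what does the transition state look like?

Tutor: Let us begin with what somebody sees who has only the drawn structures. The forecaster thought at once of an internal transfer of the alkynyl group across the acetal carbon. The labelled reaction is `C#[C:1][O:5][CH:7](N)[O:3]C>>N[CH:7]=[O:5].C#[C:1][O:3]C`. In the reactant, C1 is the alkyne carbon bonded to O5, and O5 is bonded to C7. That carbon also carries the amino group and the methoxy oxygen O3. On the way to the products O3-C1 forms, O5-C1 breaks and C7-O3 breaks, while C7-O5 rises to a double bond. The four reacting atoms are C1, O5, C7 and O3, and at the transition state they form a ring of four atoms.

From here the forecaster reasoned toward a barrier. It reasoned that the bonds to the migrating carbon would have to bend away from their usual directions, since the two oxygens are only one carbon apart. That should make the shift costly. The forecaster argued that an alkynyl group should migrate more readily than a saturated alkyl group, because its triple bond could take up electron density in the bridging arrangement. It thought that the amino group on C7 would push electron density toward the breaking bond to O3 and would support the developing carbonyl. The forecaster concluded that the barrier should be high but not extreme.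

On the look of the saddle point, the forecaster reasoned that the shift would have to reach a bridged arrangement between the two oxygens before the carbonyl could form. It therefore expected a central transition state. Both bonds to C1 were expected to be stretched beyond a normal single bond between carbon and oxygen, and the forming one was expected to be the longer of the two.

Now to the calculation, starting with the geometry. The bond that forms comes out of the optimised saddle point with an O3-C1 distance of 1.54 Å at the transition state, on its way to an O3-C1 distance of 1.29 Å at the product end of the path. The blind forecast of 2.00 Å for O3-C1 at the transition state was 0.46 Å too long. The other bond to C1 starts from an O5-C1 distance of 1.30 Å at the reactant end of the path, and the saddle point has an O5-C1 distance of 1.47 Å at the transition state. For this second distance, the forecast of 1.85 Å for O5-C1 was 0.38 Å too long. The third bond of the ring goes from a C7-O3 distance of 1.38 Å at the reactant end of the path to a C7-O3 distance of 1.76 Å at the transition state.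

How far have the bonds come at that point? A word on conventions: the charges are IAO charges and the bond orders are of Wiberg's kind, in the IAO basis, at B3LYP-D3(BJ)/def2-SVP. By that count, O3-C1 stands at 58% of its change in bond order at the transition state, and O5-C1 stands at 32% of its change in bond order. For the acetal bond, C7-O3 stands at 52% of its change in bond order. On average the three forming and breaking bonds stand at 48% of their change in bond order. On the position of the saddle point, the blind forecast that the transition state would be central holds: the transition state is central.

The motion along the reaction coordinate is that of a single imaginary frequency of 415i cm-1. Within it, C7-O3 makes up 53% of the stretching of the three forming and breaking bonds in the imaginary mode. The path has a single stage.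

What remains is your question about the height. For the energies, the level is ωB97M-V/def2-TZVP//B3LYP-D3(BJ)/def2-SVP in the gas phase and the energies are given in electronic energy, unless something else is named; a barrier is counted from the minimum at the reactant end of the path. The two ends of the path are linked by a -7.7 kcal/mol reaction energy in electronic energy between the minima at the two ends of the path at ωB97M-V/def2-TZVP//B3LYP-D3(BJ)/def2-SVP in the gas phase. To reach the saddle point the molecule has to pass a barrier in electronic energy above the minimum at the reactant end of the path at ωB97M-V/def2-TZVP//B3LYP-D3(BJ)/def2-SVP in the gas phase that comes to 55.9 kcal/mol. The blind forecast of 40.0 kcal/mol for the barrier in electronic energy above the minimum at the reactant end of the path at ωB97M-V/def2-TZVP//B3LYP-D3(BJ)/def2-SVP in the gas phase was 15.9 kcal/mol too low.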